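The ring in which the bonds change can be found straight from the drawing: `C[C@@H:6]([CH:2]=[CH2:9])[CH2:8][C:1](c1ccccc1)=[CH2:5]>>C/[CH:6]=[CH:2]/[CH2:9][CH2:5][C:1](c1ccccc1)=[CH2:8]`. Read the left side as a chain of six carbons. C9 is the methylene end of a vinyl group, joined by a double bond to C2. C2 is bonded to C6, the carbon that carries the methyl group and one hydrogen. C6 is bonded to the methylene carbon C8, and C8 to C1. C1 carries the phenyl group and a double bond to the methylene end C5. The chain therefore has a double bond at each end, and the single bond between C6 and C8 stands in the middle. At the saddle point the reacting atoms form a ring of six atoms, C9, C2, C6, C8, C1 and C5, and the calculation finds that ring as a boat.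

A synthetic chemist calls this a Cope rearrangement. C9-C5 forms, joining the two methylene ends. C6-C8 breaks, cutting the chain in the middle. On the vinyl side, C2-C6 rises to a double bond and C9-C2 drops to a single bond. On the phenyl side, C8-C1 rises to a double bond and C1-C5 drops to a single bond. Nothing enters and nothing leaves: the product `[CH2:8]=[C:1]([CH2:5][CH2:9]/[CH:2]=[CH:6]/C)c1ccccc1` has the same atoms in a new order. The phenyl group stays on C1, whose double bond now runs to C8, the new methylene end. The methyl group now stands on C6, an alkene carbon in a trans double bond to C2. The reactant has one stereocentre, at C6, and the product has none. C9 and C5 are now the two methylene groups linking the two alkenes. What remains to ask is what this reshuffle costs.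

Each number in a solvent rests on single points at the gas-phase geometries, in electronic energy at B3LYP-D3(BJ)/def2-SVP, and is set against the gas phase; the barrier is counted from the minimum at the reactant end of the path; up to 0.5 kcal/mol counts as about the same. The calculation gives a barrier of 35.3 kcal/mol in the gas phase. Acetonitrile lowers the barrier by 0.3 kcal/mol in the conductor-like model and lowers it by 0.8 kcal/mol in SMD: the first counts as about the same as in the gas phase. Toluene lowers the barrier by 0.2 kcal/mol in the conductor-like model and lowers it by 0.6 kcal/mol in SMD: the first counts as about the same as in the gas phase. In the conductor-like model the barrier comes out about the same in acetonitrile and in toluene: 0.1 kcal/mol apart. Charges are IAO charges. The labelled atoms are the six carbons of the reacting chain as drawn, C9, C2, C6, C8, C1 and C5, and at them C9-C5 forms, C6-C8 breaks, C2-C6 rises to a double bond, C8-C1 rises to a double bond, C9-C2 drops to a single bond and C1-C5 drops to a single bond. The labelled atoms bear about as much charge, whatever its sign, at the transition state as at the reactant end of the path. In every 100 steps computed alike whose labelled atoms bear about as much charge, signs aside, at the transition state, acetonitrile in the conductor-like model lowers the barrier in 51, raises it in 16 and leaves it about the same in 33: this step belongs to the 33 with about the same barrier; in SMD acetonitrile lowers this step's barrier. B3LYP-D3(BJ)/def2-SVP puts this step's gas-phase barrier too low: on the same geometries ωB97M-V/def2-TZVP gives 42.3 kcal/mol.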